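`c1ccc(-c2c[c:7]([O:4][CH2:1][CH:10]=[CH2:5])[cH:2][cH:3][cH:9]2)cc1`

Notes to self on this one, starting from the drawing. O4 sits on the ring carbon C7 and carries an allyl group: C1 is the methylene on oxygen, C10 the middle carbon and C5 the terminal methylene of the double bond. C2 is a ring neighbour of C7 and bears a hydrogen. C2 is bonded to C3, and C3 to C9. A phenyl group stands on the ring carbon bonded to C9, so it is meta to the oxygen-bearing C7.

The step as drawn: `c1ccc(-c2c[c:7]([O:4][CH2:1][CH:10]=[CH2:5])[cH:2][cH:3][cH:9]2)cc1>>C1=C(c2ccccc2)[CH:9]=[CH:3][C@H:2]([CH2:5][CH:10]=[CH2:1])[C:7]1=[O:4]`. The step drawn here, read from left to right, is a Claisen-type [3,3]-sigmatropic rearrangement of an allyl vinyl or allyl aryl ether, sulfide or amine.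

Reading across the two sides, C2-C5 forms and O4-C1 breaks, so the allyl group arrives at C2 through its other end. C7-O4 rises to a double bond, which gives the carbonyl at C7. C1-C10 rises to a double bond and C10-C5 drops to a single bond. In the ring, C2-C7 and C2-C3 drop to single bonds and C3-C9 rises to a double bond, so the benzene ring becomes a cyclohexadienone with C2 carrying a hydrogen and the allyl group. The saddle point is a chair: O4, C1, C10, C5, C2 and C7 form its six-membered ring, and C2-C3 and C3-C9 lie outside it.

The forecaster reasoned that the ring would sacrifice its aromatic stabilisation on the way to the dienone, so the barrier should exceed that of an aliphatic counterpart. The forecaster reasoned that a new carbonyl and a new carbon-carbon bond would outweigh that loss, so the dienone should end below the ether.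

Now the height of the chair saddle point. What follows is electronic energy at ωB97M-V/def2-TZVP on geometries from B3LYP-D3(BJ)/def2-SVP in the gas phase, with each barrier counted from the reactant at its lowest located minimum, wherever nothing else is named. The calculation finds a 40.5 kcal/mol barrier in electronic energy above the reactant at its lowest located minimum at ωB97M-V/def2-TZVP//B3LYP-D3(BJ)/def2-SVP in the gas phase. The blind forecast of 34.0 kcal/mol for the barrier in electronic energy above the reactant at its lowest located minimum at ωB97M-V/def2-TZVP//B3LYP-D3(BJ)/def2-SVP in the gas phase was 6.5 kcal/mol too low.

From where is that barrier counted? The reactant here is one molecule, with no partner to separate from. The path also has a starting point of its own, and from there the calculation reports a 39.8 kcal/mol barrier in electronic energy above the minimum at the reactant end of the path at ωB97M-V/def2-TZVP//B3LYP-D3(BJ)/def2-SVP in the gas phase.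

What do other levels make of the same geometries? The barrier in electronic energy above the reactant at its lowest located minimum in the gas phase, always with the saddle point and the minima on both sides as optimised at B3LYP-D3(BJ)/def2-SVP, comes to 34.8 kcal/mol at B3LYP-D3(BJ)/def2-SVP, 35.7 kcal/mol at B3LYP/6-31G(d), 41.9 kcal/mol at M06-2X/6-31G(d), 42.6 kcal/mol at ωB97X-D/def2-SVP and 40.5 kcal/mol at ωB97M-V/def2-TZVP. Three pairings measure a level against the one that made the geometries. First pairing: set against B3LYP-D3(BJ)/def2-SVP, B3LYP/6-31G(d)//B3LYP-D3(BJ)/def2-SVP moves the barrier, counted from the reactant at its lowest located minimum, by 0.9 kcal/mol: the two values count as about the same; both barriers are in electronic energy in the gas phase. With the next functional, set against B3LYP-D3(BJ)/def2-SVP, M06-2X/6-31G(d)//B3LYP-D3(BJ)/def2-SVP raises the barrier, counted from the reactant at its lowest located minimum, by 7.1 kcal/mol; both barriers are in electronic energy in the gas phase. And for the third, set against B3LYP-D3(BJ)/def2-SVP, ωB97X-D/def2-SVP//B3LYP-D3(BJ)/def2-SVP raises the barrier, counted from the reactant at its lowest located minimum, by 7.8 kcal/mol; both barriers are in electronic energy in the gas phase.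

Last, where the step leads. The geometry's own level has an 11.5 kcal/mol reaction energy in electronic energy between the minima at the two ends of the path at B3LYP-D3(BJ)/def2-SVP in the gas phase. The step ends with a 10.2 kcal/mol reaction energy in electronic energy between the minima at the two ends of the path at ωB97M-V/def2-TZVP//B3LYP-D3(BJ)/def2-SVP in the gas phase. The calculation also holds a 9.2 kcal/mol reaction energy in electronic energy between the reactant and the product, each at its lowest located minimum at ωB97M-V/def2-TZVP//B3LYP-D3(BJ)/def2-SVP in the gas phase. The blind forecast of -4.0 kcal/mol for the reaction energy in electronic energy between the reactant and the product, each at its lowest located minimum at ωB97M-V/def2-TZVP//B3LYP-D3(BJ)/def2-SVP in the gas phase was 13.2 kcal/mol too low.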